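`C[C:1]1=[C:7](N)[C:8](=O)[CH:9]=C1`

One group changes between the two structures: C7 carries an amino group in `C[C:1]1=[C:7](N)[C:8](=O)[CH:9]=C1` and a hydroxy group in `C[C:1]1=[C:7](O)[C:8](=O)[CH:9]=C1`. Everything else stays put: the methyl on C1, the carbonyl at C8, the hydrogen on C9, the five-membered ring itself.

Now the step, drawn for the amino member: `C[C:1]1=[C:7](N)[C:8](=O)[CH:9]=C1>>C[C:1]1([C:7](N)=[C:8]=O)C=[CH:9]1`. C1-C9 forms and C8-C9 breaks. The five-membered ring opens and a three-membered ring closes through C1 and C9, with C7 left hanging on C1 as a side chain. C8-C7 rises to a double bond and C7-C1 drops to a single bond, leaving C8 doubly bonded to both C7 and its oxygen.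

Where does the varied group sit relative to all this? Right on C7. That atom makes and breaks no bond of its own, yet both of its ring bonds change order, and its two ring neighbours are the atoms where the action is: C1, where C1-C9 forms, and C8, where C8-C9 breaks. At the transition state the reacting atoms C1, C7, C8 and C9 form a ring of four atoms, in both members.

Open questions for the pair. How high is each barrier? Does swapping the group on C7 touch C1-C9 or C8-C9 at the saddle point? Do the charges on C1, C8 and C9 respond? Where does each step end?

Convention for these notes: energies are given in electronic energy at ωB97M-V/def2-TZVP//B3LYP-D3(BJ)/def2-SVP in the gas phase, unless something else is named, and a barrier is counted from the minimum at the reactant end of the path. In the calculation, from the amino member to the hydroxy member the barrier in electronic energy above the minimum at the reactant end of the path at ωB97M-V/def2-TZVP//B3LYP-D3(BJ)/def2-SVP in the gas phase goes up by 3.2 kcal/mol, from 87.0 kcal/mol to 90.2 kcal/mol.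

One more note before going to the saddle points: the charges are IAO charges and the bond orders are of Wiberg's kind, in the IAO basis, at B3LYP-D3(BJ)/def2-SVP. Start on the amino side, with the two carbon-carbon bonds at C9. C8-C9 at the transition state of the amino member, 2.14 Å, is longer than C1-C9, 1.75 Å. Then the hydroxy side, same two bonds. C8-C9 at the transition state of the hydroxy member, 2.14 Å, is longer than C1-C9, 1.74 Å. Put next to each other, the two members are about the same in the C1-C9 distance, the C8-C9 distance, the charge on C9, the charge on C8 and the charge on C1, all at the transition state.

How far along the path does the saddle point sit? The transition state is late in both members.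

Then the product end, where both members hold the three-membered ring and the side chain on C1. The reaction energy in electronic energy between the minima at the two ends of the path at ωB97M-V/def2-TZVP//B3LYP-D3(BJ)/def2-SVP in the gas phase for the hydroxy member, 66.7 kcal/mol, is higher than that for the amino member, 63.8 kcal/mol.

Last check, the barriers once more, at the level used for the geometries: the amino member has an 88.9 kcal/mol barrier in electronic energy above the minimum at the reactant end of the path at B3LYP-D3(BJ)/def2-SVP in the gas phase for the amino member, and the hydroxy member has a 91.0 kcal/mol barrier in electronic energy above the minimum at the reactant end of the path at B3LYP-D3(BJ)/def2-SVP in the gas phase for the hydroxy member.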